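Take the groups at the reacting atoms first, and read them off this drawing: `O=c1o[cH:1][cH:7][cH:9][cH:8]1.CS[CH:4]=[CH2:2]>>CS[C@H:4]1[C@H:1]2OC(=O)[C@H:8]([CH:9]=[CH:7]2)[CH2:2]1`. The step drawn here, read from left to right, is a Diels-Alder reaction of a 2-pyrone with an alkene. What are the two molecules on the left? The pyrone `O=c1[cH:8][cH:9][cH:7][cH:1]o1` is a six-membered ring of five carbons and one oxygen, a cyclic ester with its carbonyl carbon bonded to that ring oxygen. What sits at its reacting atoms? C1 carries one hydrogen and is bonded to the ring oxygen, and C8 carries one hydrogen and is bonded to the carbonyl carbon. The alkene `[CH2:2]=[CH:4]SC` has two reacting atoms as well: C4 carries the methylthio group through sulfur, and C2 is the methylene end. And the right side? The product `CS[C@@H:4]1[CH2:2][C@H:8]2[CH:9]=[CH:7][C@@H:1]1OC2=O` is one bridged bicyclic lactone. Two new bonds stand in it: C1-C4 joins the carbon beside the ring oxygen to the carbon with the methylthio group, and C8-C2 joins the carbon beside the carbonyl carbon to the methylene end. C1 and C8 are the bridgeheads, linked by three bridges of two atoms each: the ring oxygen with the carbonyl carbon, C7 with C9, and C4 with C2. What is gone? Three double bonds: C2-C4, C7-C1 and C8-C9 each drops to a single bond, while C9-C7 rises to a double bond. All energies are electronic energies in the gas phase; by reaction energy is meant the difference between the separate, relaxed molecules of the two sides; the geometries come from B3LYP-D3(BJ)/def2-SVP and stay the same at both levels. At M06-2X/def2-TZVP this step's reaction energy is -24.4 kcal/mol; at ωB97M-V/def2-TZVP it is -28.2 kcal/mol: a shift of -3.8 kcal/mol. Among the 317 steps counted for this class, shifts run from -4.7 kcal/mol to -3.5 kcal/mol in eight cases of ten, with a median of -4.1 kcal/mol; among those counted, this step lies inside that span. Given a further step of the class, take 4.1 kcal/mol off its reaction energy at M06-2X/def2-TZVP to estimate the one at ωB97M-V/def2-TZVP, usually to within 0.6 kcal/mol, as far as that span reaches from the median; what the margin covers is the shift's spread among the counted steps, not the error of either level. On this step: -24.4 kcal/mol less 4.1 kcal/mol gives -28.5 kcal/mol, against -28.2 kcal/mol at ωB97M-V/def2-TZVP, 0.3 kcal/mol away, inside the margin.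

How often such an estimate holds was counted on some computed cases of the class; for further cases it may hold less often.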